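The azide group of `Clc1cc[n:8][c:2]([N:5]=[N+:9]=[N-:1])c1` sits on C2, the ring carbon next to the pyridine nitrogen N8, and the product on the other side of the step is `Clc1cc[n:8]2[n:1][n:9][n:5][c:2]2c1`. As drawn, from left to right, this step is an azide-tetrazole ring closure. The reactant is a pyridine with two substituents: the azide chain on C2 and a chlorine on the ring carbon para to N8. The chain runs from N5, bonded to C2, through the central N9 to the terminal N1. N9 carries a formal positive charge and N1 a formal negative charge. In the reactant, N8 has two neighbours, both in the six-membered ring, and one of them is C2. The one new bond on the product side is N8-N1, and no bond is gone. N8-N1 closes a five-membered ring of N8, N1, N9, N5 and C2, the tetrazole. C2 and N8 belong to both rings of the fused product, and N8 now has three neighbours. C2-N5 is drawn single in the reactant and gains double-bond character in the product. The product carries no formal charges. One set of geometries, optimised at B3LYP-D3(BJ)/def2-SVP, serves both levels; electronic energies in the gas phase are used throughout; each reaction energy is taken between the reactant and the product, each at its lowest located minimum. At B3LYP-D3(BJ)/def2-SVP this step's reaction energy is 2.5 kcal/mol; at ωB97M-V/def2-TZVP it is -3.1 kcal/mol; the shift is -5.6 kcal/mol; the two levels give the reaction energy opposite signs. For this class (401 counted steps), the median shift is -5.7 kcal/mol and eight of ten fall between -6.2 kcal/mol and -5.1 kcal/mol; this step is among those counted and lies inside that span. On a further step of the class, the reaction energy at ωB97M-V/def2-TZVP is estimated as the one at B3LYP-D3(BJ)/def2-SVP less 5.7 kcal/mol, usually to within 0.6 kcal/mol, that span's farthest reach from its median; it is the shift's spread that the margin measures: how near either level comes to the true value is another matter. Worked on this step, 2.5 kcal/mol less 5.7 kcal/mol makes -3.2 kcal/mol, against -3.1 kcal/mol at ωB97M-V/def2-TZVP, a gap of 0.1 kcal/mol, inside the margin.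

How often such an estimate holds was counted on some computed cases of the class; for further cases it may hold less often.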